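On seeing the structures, the forecaster thought about which atoms would have to meet. The step as drawn is `Fc1ccccc1[C:1]#[N+:8][S-:5].CC[C:3]#[CH:9]>>CC[c:3]1[s:5][n:8][c:1](-c2ccccc2F)[cH:9]1`. The step drawn here, read from left to right, is a 1,3-dipolar cycloaddition of a nitrile sulfide to an alkyne. Partner A is `Fc1ccccc1[C:1]#[N+:8][S-:5]`, which bears C1, S5 and N8, and partner B is `[CH:9]#[C:3]CC`, which bears C3 and C9.

Read from the drawing, partner A is a chain of C1, N8 and S5, with a triple bond from C1 to N8, a formal positive charge on N8 and a formal negative charge on S5. C1 also carries an aryl ring, with a fluorine on the ring carbon next to the point of attachment. Partner B has a triple bond between C3 and C9; C9 is the terminal carbon with its hydrogen, and C3 carries the ethyl group. In the product, S5, N8, C1, C9 and C3 make up a five-membered ring. The two bonds that form are C1-C9 and S5-C3. The aryl ring stays on C1 and the ethyl group stays on C3, with the hydrogen-bearing C9 between them in the ring. The formal charges of partner A are gone from the product as drawn, and no atom leaves.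

Someone with only these drawings has three things to reason toward: a barrier, the lengths of the two forming bonds at the transition state, and the look of that transition state. The forecaster reasoned that two pi bonds would be traded for two sigma bonds and that the new ring would bring added stabilisation. It concluded that the step should run strongly downhill. The forecaster inferred an early transition state from this, with both new bonds still long.

The forecaster judged that the two lengths should differ. It reasoned that C1 would be the harder and more electrophilic end of the dipole and that C9 would be the more accessible and more nucleophilic carbon of the alkyne. The C1-C9 contact should therefore be the tighter of the two. The forecaster thought that large, soft sulfur with its diffuse orbitals could begin bonding at long range. The ethyl group on C3 should add some resistance at that end. The larger covalent radius of sulfur would stretch the S5-C3 contact further still.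

For the barrier, the forecaster reasoned that the fluorine would draw electron density from C1 and make partner A slightly more electrophilic. It thought that the ethyl group would make partner B a little richer in electrons. It expected a small frontier gap between the two partners. It also expected partner B to pay more in distortion than an alkene would, with the stabilisation of the new ring as a help. From these points the forecaster inferred one figure for the barrier.

The calculation takes these questions one at a time. Turning to its path, the path has a single stage. Barriers are counted from the separated molecules; unless something else is named they are given in electronic energy, in the gas phase, at ωB97M-V/def2-TZVP//B3LYP-D3(BJ)/def2-SVP. Across the arrow the calculation places a reaction energy in electronic energy between the separate, relaxed molecules of the two sides at ωB97M-V/def2-TZVP//B3LYP-D3(BJ)/def2-SVP in the gas phase that comes to -87.0 kcal/mol. Partner A has the HOMO of partner A at -5.8 eV at B3LYP-D3(BJ)/def2-SVP and the LUMO of partner A at -2.1 eV at B3LYP-D3(BJ)/def2-SVP. Partner B has the HOMO of partner B at -7.3 eV at B3LYP-D3(BJ)/def2-SVP and the LUMO of partner B at 1.0 eV at B3LYP-D3(BJ)/def2-SVP. The gap from the HOMO of partner B to the LUMO of partner A at B3LYP-D3(BJ)/def2-SVP, 5.2 eV, is smaller than the gap from the HOMO of partner A to the LUMO of partner B at B3LYP-D3(BJ)/def2-SVP, 6.9 eV. The climb comes out as a barrier of 11.2 kcal/mol in electronic energy above the separated molecules at ωB97M-V/def2-TZVP//B3LYP-D3(BJ)/def2-SVP in the gas phase. The blind forecast of 15.0 kcal/mol for the barrier in electronic energy above the separated molecules at ωB97M-V/def2-TZVP//B3LYP-D3(BJ)/def2-SVP in the gas phase lies 3.8 kcal/mol over the calculated value.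

Next come the two forming bonds. The optimised structure has C1-C9 at 2.25 Å at the transition state. The forecast of 2.20 Å for C1-C9 is 0.05 Å shorter than the calculated value and counts as a hit. On the sulfur side stands S5-C3 at 2.81 Å. The forecast of 2.55 Å for S5-C3 is 0.26 Å shorter than the calculated value. The closed ring has C1-C9 at 1.44 Å at the product end of the path and S5-C3 at 1.74 Å.

There remains the look of the transition state. The bond orders are of Wiberg's kind, in the IAO basis and the charges are IAO charges, at B3LYP-D3(BJ)/def2-SVP. The bond order of C1-C9 at the transition state, 0.25, and that of S5-C3, 0.20, are about the same. The drawn triple bonds of the partners appear as C1-N8 with a bond order of 2.15 at the transition state and C9-C3 with a bond order of 2.61. C1-C9 has covered 20% of the way to its product bond order, and S5-C3 has covered 17% of the way to its product bond order. On average the two forming bonds stand at 19% of their change in bond order. The blind forecast that the transition state would be early holds: the transition state is early.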